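Start with the groups on and next to the reacting atoms, here in the reaction as drawn: `C[Si](C)(C)C[C@:9]1(C)[CH:2]=[CH:6][O:3]1>>C[Si](C)(C)C/[C:9](C)=[CH:2]/[CH:6]=[O:3]`. The step drawn here, read from left to right, is a four-electron ring opening of a 2H-oxete.

What sits on C9? You find a methyl group and a trimethylsilylmethyl group, and C9 carries no hydrogen. The silicon stands one carbon away from C9, joined to it through a methylene group, and it bears three methyl groups of its own. C9 is a stereocentre in the reactant, and the drawing gives it a definite configuration. And its neighbours in the ring? C2 bears one hydrogen, C6 bears one hydrogen, and a double bond joins these two carbons. O3 closes the ring: it is bonded to C6 on one side and to C9 on the other. Count the ring atoms and you have four: O3, C9, C2 and C6.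

Which bonds change? Read the two sides of the arrow label by label. O3-C9 breaks, and it is the only bond that does. O3-C6 rises to a double bond. C2-C9 rises to a double bond. C6-C2 drops to a single bond. Does a bond form between atoms that were apart? No: the other three pairs are bonded on both sides of the arrow.

What is new in the product? You now have an open chain. C6 is an aldehyde carbon with O3 as its carbonyl oxygen, and C9 holds its methyl and trimethylsilylmethyl groups on a new double bond to C2. With that double bond, C9 is no stereocentre in the product. As drawn, the trimethylsilylmethyl group stands trans to C6 across C2-C9, and the methyl group stands cis to C6.

Both barriers are electronic energies in the gas phase, counted from the reactant at its lowest located minimum, on geometries from B3LYP-D3(BJ)/def2-SVP. The barrier of this step: 20.2 kcal/mol at M06-2X/def2-TZVP; 18.2 kcal/mol at ωB97M-V/def2-TZVP; the move, -2.0 kcal/mol. For that change the class's median is -2.7 kcal/mol over 206 steps computed alike; eight of ten lie between -3.1 kcal/mol and -2.3 kcal/mol; this step lies over the upper end of that span. A next step of this class computed alike: its barrier at M06-2X/def2-TZVP plus the class's median, give or take 0.4 kcal/mol, is what to expect at ωB97M-V/def2-TZVP: it held in eight of ten or more of these steps. Held against this step: the sum, 17.5 kcal/mol, lies 0.7 kcal/mol from the barrier at ωB97M-V/def2-TZVP, 18.2 kcal/mol: outside the allowance.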